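`C/[N:4]=[N+:3](\C)[N-:6]c1cccc(Cl)c1.Cl[C:9]#[CH:8]`

Ring of atoms where the bonds change: five of them, N4, N3 and N6 from the azimine `C/[N:4]=[N+:3](\C)[N-:6]c1cccc(Cl)c1`, C8 and C9 from chloroacetylene `Cl[C:9]#[CH:8]`.

The azimine is a chain of three nitrogens. N4 sits at one end, carries a methyl group and is double-bonded to N3. N3 is the middle atom, formally positive, with a methyl group of its own. N6 sits at the other end, formally negative and singly bonded to N3, and it carries a phenyl ring with a chlorine meta to the point of attachment. The alkyne has two carbons joined by a triple bond: C9 carries a chlorine, C8 a hydrogen.

Both ends of the nitrogen chain bond to the alkyne. At the methyl-bearing end, N4-C9 forms, which puts N4 on the chlorine-bearing carbon. At the aryl-bearing end, N6-C8 forms, on the carbon with the hydrogen. N4-N3 drops to a single bond and C9-C8 drops to a double bond. No bond breaks as drawn.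

New in the product `C[N:4]1[N:3](C)[N:6](c2cccc(Cl)c2)[CH:8]=[C:9]1Cl` is a five-membered ring of three nitrogens and two carbons, and its nitrogens carry no formal charge.

A card (the numbers of one class's reactions, counted together) of this reaction's class rests on 46 reactions that we have computed ourselves; each is, as drawn, a 1,3-dipolar cycloaddition of an azimine to an alkyne; they all pair an azimine that bears methyl groups on its middle nitrogen and one end nitrogen and a group on the other, with a terminal alkyne; where a reaction has more than one path, the card counts the one that bonds the substituted carbon of the alkyne to the methyl-bearing end nitrogen of the dipole; they have 15 to 19 non-hydrogen atoms in all. All energies here are electronic, at ωB97M-V/def2-TZVP//B3LYP-D3(BJ)/def2-SVP in the gas phase, and a barrier is measured from the separated molecules. The barriers on the card centre on a median of 13.3 kcal/mol and, for eight of ten, stay between 10.8 kcal/mol and 17.9 kcal/mol. As an estimate for a member left out, the median of the others has a mean absolute error of 2.4 kcal/mol; for 48% of the members it lies within two kcal/mol. The card's estimate for this reaction, made without it, comes to 13.3 kcal/mol. 15.3 kcal/mol is the barrier from this reaction's own calculation. Of the card's barriers eight in ten fill a range, and this one lies inside it. The estimate came out 2.0 kcal/mol too low, a miss about as large as the card's mean error of 2.4 kcal/mol. At the saddle point, in eight of ten of the card's reactions N4-C9 measures between 2.08 Å and 2.27 Å; the card's estimate is 2.14 Å, the calculated length 2.09 Å; in eight of ten of the card's reactions N6-C8 measures between 2.05 Å and 2.25 Å; the card's estimate is 2.16 Å, the calculated length 2.24 Å. The estimate has the two forming bonds equally long to within 0.03 Å; in the calculation N6-C8 is the longer.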